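Here on the board we have `C[C:6](C)=[S+:2][O-:9]` and, beside it, `[CH:4]#[C:8]C(C)(C)C`, and we begin with what sits where. C6 carries two methyl groups and is bonded to S2, and S2 also bears O9. In the alkyne, C4 carries its hydrogen and C8 carries the tert-butyl group. The step as drawn is `C[C:6](C)=[S+:2][O-:9].CC(C)(C)[C:8]#[CH:4]>>CC(C)(C)[C:8]1=[CH:4][C:6](C)(C)[S:2][O:9]1`. C6-C4 forms, O9-C8 forms, and a ring of five atoms closes. The other member has `[CH:4]#[C:8]C` as its alkyne, with a methyl group on C8 in place of the tert-butyl group. The change sits directly on C8, an atom that gains a bond.

What would we say from the structures alone? The forecaster expected the two alkyl groups to act almost alike electronically. The forecaster reasoned that a tert-butyl group on a carbon passing from linear to trigonal would cost some energy. It reasoned that the approach of the oxygen would also bring that end of the partner closer to the group. The forecaster concluded that the methyl member would lie below the other and guessed the size of the gap.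

Unless something else is named, an energy here is an electronic energy at ωB97M-V/def2-TZVP on geometries from B3LYP-D3(BJ)/def2-SVP in the gas phase, and a barrier is counted from the separated molecules. For the order of the two members, the blind forecast that the methyl member would have the lower barrier does not hold: the barrier in electronic energy above the separated molecules at ωB97M-V/def2-TZVP//B3LYP-D3(BJ)/def2-SVP in the gas phase for the tert-butyl member, 22.3 kcal/mol, is lower than that for the methyl member, 23.6 kcal/mol. In the calculation, the barrier in electronic energy above the separated molecules at ωB97M-V/def2-TZVP//B3LYP-D3(BJ)/def2-SVP in the gas phase of the tert-butyl member lies 1.3 kcal/mol below that of the methyl member. The blind forecast of 1.2 kcal/mol for the gap by which the methyl member would lie below the other, both barriers taken in electronic energy above the separated molecules at ωB97M-V/def2-TZVP//B3LYP-D3(BJ)/def2-SVP in the gas phase, came out 2.5 kcal/mol too large.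

Now we look at each transition state. The bond to ask about is O9-C8, the new bond at the atom that carries the changed group. At that bond, O9-C8 at the transition state of the tert-butyl member, 2.33 Å, is longer than that bond at the transition state of the methyl member, 2.26 Å. The other new bond is C6-C4. The tert-butyl member has lengths of 2.13 Å for C6-C4 and 2.33 Å for O9-C8 at the transition state of the tert-butyl member, and the methyl member has lengths of 2.15 Å for C6-C4 and 2.26 Å for O9-C8 at the transition state of the methyl member.

We now ask how far each bond has come, and bond orders are Wiberg bond orders in the IAO basis, at B3LYP-D3(BJ)/def2-SVP. The two members are about the same in the C6-C4 distance, the share of its change in bond order that C6-C4 has made and the share of its change in bond order that O9-C8 has made, all at the transition state. Within the tert-butyl member, at the transition state of the tert-butyl member, O9-C8 is less advanced than C6-C4. As for the place on the path, the transition state is early in both members. At the end of the step, with the ring closed, the reaction energy in electronic energy between the separate, relaxed molecules of the two sides at ωB97M-V/def2-TZVP//B3LYP-D3(BJ)/def2-SVP in the gas phase for the methyl member, -48.9 kcal/mol, and that for the tert-butyl member, -49.7 kcal/mol, are about the same.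

Does the O9-C8 distance at the transition state go along with the barrier here?

In this pair the lower barrier in electronic energy above the separated molecules at ωB97M-V/def2-TZVP//B3LYP-D3(BJ)/def2-SVP in the gas phase goes with the longer O9-C8 distance at the transition state.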